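`C/[N+:3]([CH2-:9])=[CH:1]\[c:7]1ccc([N+](=O)[O-])cc1.C[C:6]#[CH:4]`

The two structures differ at one position: the group on C6 of the triple-bonded partner is a methyl group in one member and a bromine atom in the other. The methyl member is drawn as `C/[N+:3]([CH2-:9])=[CH:1]\[c:7]1ccc([N+](=O)[O-])cc1.C[C:6]#[CH:4]>>C[N:3]1[CH2:9][CH:4]=[C:6](C)[C@H:1]1[c:7]1ccc([N+](=O)[O-])cc1`. The bromo member starts from the same partner, `[CH2-:9]/[N+:3](C)=[CH:1]/[c:7]1ccc([N+](=O)[O-])cc1`, takes `[CH:4]#[C:6]Br` as the triple-bonded molecule, and ends at `C[N:3]1[CH2:9][CH:4]=[C:6](Br)[C@H:1]1c1ccc([N+](=O)[O-])cc1`. In the shared partner, N3 carries a positive formal charge and stands between C9, a methylene end with a negative formal charge, and C1, which bears the nitrophenyl ring. Two bonds form: C1-C6 and C9-C4. N3, C9, C4, C6 and C1 then make up a five-membered ring, the N3-C1 double bond drops to a single bond, and the product is drawn with a double bond between C6 and C4. The varied group sits directly on a reacting atom: C6 gains a bond to C1, and the group stays on C6 in the product, next to C1 and its ring.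

This placement leaves several questions open. How high is the barrier in each member? At the transition state, how far has each new bond come, and how evenly do the two change? Where does the step end?

The barrier comes first. The setting, unless another is named: electronic energy, ωB97M-V/def2-TZVP//B3LYP-D3(BJ)/def2-SVP, the gas phase, with a barrier measured from the separated molecules. In the calculation, from the methyl member to the bromo member the barrier in electronic energy above the separated molecules at ωB97M-V/def2-TZVP//B3LYP-D3(BJ)/def2-SVP in the gas phase goes down by 2.5 kcal/mol, from 2.0 kcal/mol to -0.5 kcal/mol.

Attention now moves to the transition state of each member. The bond orders are of Wiberg's kind, in the IAO basis, at B3LYP-D3(BJ)/def2-SVP. The transition state is early in both members.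

The group stands on C6. The next bond to ask about is C1-C6, the new bond at that carbon. How far has it come in the two members, and how does the mean over both new bonds compare? The two members are about the same in the mean share of their change in bond order that the two forming bonds have made and the share of its change in bond order that C1-C6 has made, all at the transition state.

C9-C4 closes the ring at the other end of the former triple bond. For this bond, the share of its change in bond order that C9-C4 has made at the transition state of the bromo member, 19%, is smaller than that at the transition state of the methyl member, 27%. Within the bromo member, C9-C4 and C1-C6 are about equally far along at the transition state of the bromo member.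

How evenly do the two new bonds change in each member? The synchronicity at the transition state of the bromo member, 0.88, is larger than that at the transition state of the methyl member, 0.78.

Where does the step end? The reaction energy in electronic energy between the separate, relaxed molecules of the two sides at ωB97M-V/def2-TZVP//B3LYP-D3(BJ)/def2-SVP in the gas phase for the bromo member, -93.9 kcal/mol, is lower than that for the methyl member, -86.5 kcal/mol.

One further pair of barriers remains for the reader to set beside the first: the barrier in electronic energy above the separated molecules at B3LYP-D3(BJ)/def2-SVP in the gas phase for the bromo member, -2.5 kcal/mol, is lower than that for the methyl member, -0.4 kcal/mol.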